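In `c1ccc([C:9]#[N+:3][S-:5])cc1` a phenyl ring sits on C9, and C9 is drawn with a triple bond to N3. N3 bears the formal positive charge, and S5 at the end of the chain bears the formal negative charge. The partner `COC(=O)O[CH:8]=[CH2:2]` is an alkene with a methyl carbonate group: C8 carries one hydrogen and the carbonate oxygen, whereas C2 is a methylene end with no substituent. The reactive ends of the chain are C9 and S5, and the alkene offers C2 and C8, so two pairings are open. Either way the product is drawn with a five-membered ring.

The substituted carbon at sulfur path is drawn as `c1ccc([C:9]#[N+:3][S-:5])cc1.COC(=O)O[CH:8]=[CH2:2]>>COC(=O)O[C@H:8]1[S:5][N:3]=[C:9](c2ccccc2)[CH2:2]1`: C9-C2 forms and S5-C8 forms. The substituted carbon at carbon path is drawn as `c1ccc([C:9]#[N+:3][S-:5])cc1.COC(=O)O[CH:8]=[CH2:2]>>COC(=O)O[C@@H:8]1[C:9](c2ccccc2)=[N:3][S:5][CH2:2]1`: C9-C8 forms and S5-C2 forms. In both products a single bond links C2 and C8, and a double bond joins C9 to N3. The carbonate group stands next to sulfur in one ring and next to the phenyl-bearing carbon in the other.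

From these structures the forecaster reasoned that the carbonate oxygen would polarise the alkene. The forecaster expected that the largest coefficient of the filled alkene orbital would sit on C2 and that C8 could carry positive charge. It reasoned that the accepting orbital of the dipole would be concentrated on C9 and that S5 would be the soft nucleophilic end. The filled orbital of the alkene and the empty orbital of the dipole should control the approach. The best matched pairing would then join C2 to C9 and leave S5 to close onto C8. The other pairing was expected to fight both the orbital coefficients and the charge pattern. The forecaster expected that the substituted carbon at sulfur path would have the lower barrier. It also guessed a margin for the gap between the two barriers.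

Unless something else is named, barriers are counted from the separated molecules and given in electronic energy, in the gas phase, at ωB97M-V/def2-TZVP//B3LYP-D3(BJ)/def2-SVP. The blind forecast that the substituted carbon at sulfur path would have the lower barrier holds: the barrier in electronic energy above the separated molecules at ωB97M-V/def2-TZVP//B3LYP-D3(BJ)/def2-SVP in the gas phase on the substituted carbon at carbon path, 10.3 kcal/mol, is higher than that on the substituted carbon at sulfur path, 8.7 kcal/mol. On the size of the separation, the blind forecast of 3.5 kcal/mol for the gap by which the substituted carbon at sulfur path would lie below the other, both barriers taken in electronic energy above the separated molecules at ωB97M-V/def2-TZVP//B3LYP-D3(BJ)/def2-SVP in the gas phase, came out 1.9 kcal/mol too large, which counts as a hit.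

Next come the two saddle points. Charges are IAO charges and bond orders are Wiberg bond orders in the IAO basis, at B3LYP-D3(BJ)/def2-SVP. For the path that joins C8 to S5, C9-C2 has made 30% of its change in bond order at the transition state of the substituted carbon at sulfur path, and S5-C8 has made 24% of its change in bond order. For the path that joins C8 to C9, C9-C8 has made 32% of its change in bond order at the transition state of the substituted carbon at carbon path, and S5-C2 has made 33% of its change in bond order. S5-C2 and C9-C8 are about equally far along at the transition state of the substituted carbon at carbon path. Across the pair, the transition state is early in both paths.

The substituted carbon at sulfur path is favoured over the substituted carbon at carbon path, of the paths computed. In numbers, the barrier in electronic energy above the separated molecules at ωB97M-V/def2-TZVP//B3LYP-D3(BJ)/def2-SVP in the gas phase of the substituted carbon at carbon path lies 1.6 kcal/mol above that of the substituted carbon at sulfur path. Beside these barriers stands a second pair: the barrier in electronic energy above the separated molecules at B3LYP-D3(BJ)/def2-SVP in the gas phase on the substituted carbon at sulfur path, 3.9 kcal/mol, is lower than that on the substituted carbon at carbon path, 6.0 kcal/mol. Over the whole step, the reaction energy in electronic energy between the separate, relaxed molecules of the two sides at ωB97M-V/def2-TZVP//B3LYP-D3(BJ)/def2-SVP in the gas phase on the substituted carbon at carbon path, -50.7 kcal/mol, is higher than that on the substituted carbon at sulfur path, -53.8 kcal/mol.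

Now the charges at the two saddle points. At the phenyl-bearing atom, the charge on C9 at the transition state of the substituted carbon at sulfur path, 0.11 e, and that at the transition state of the substituted carbon at carbon path, 0.10 e, are about the same. The path that joins C8 to S5 shows a charge of -0.35 e on C2 at the transition state of the substituted carbon at sulfur path and a charge of 0.06 e on C8. The path that joins C8 to C9 shows a charge of -0.30 e on C2 at the transition state of the substituted carbon at carbon path and a charge of 0.01 e on C8. At the terminal sulfur, the charge on S5 at the transition state of the substituted carbon at carbon path, 0.06 e, is more positive than that at the transition state of the substituted carbon at sulfur path, 0.01 e.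

Does the barrier in this pair go along with the charge on S5?

In this pair the lower barrier in electronic energy above the separated molecules at ωB97M-V/def2-TZVP//B3LYP-D3(BJ)/def2-SVP in the gas phase goes with the less positive charge on S5 at the transition state.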